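`CC(C)/[CH:6]=[CH:1]/[CH2:4][SiH3:3]`

The bonds to make and break, Si3-C6 and Si3-C4, both belong to the silicon atom of this reaction: `CC(C)/[CH:6]=[CH:1]/[CH2:4][SiH3:3]>>CC(C)[C@H:6]([CH:1]=[CH2:4])[SiH3:3]`.

The step drawn here, read from left to right, is a 1,3-silyl shift of an allylsilane.

On the left stands `CC(C)/[CH:6]=[CH:1]/[CH2:4][SiH3:3]`, an open chain with a silyl group at one end and an isopropyl group at the other. The three carbons that take part are C6, C1 and C4, joined in a row. C6 and C1 share the double bond, which is drawn trans: the isopropyl group on C6 and the methylene carbon C4 on C1 stand on opposite sides of it. Each of these two alkene carbons bears one hydrogen. C6 has the isopropyl group as its other neighbour, and the carbons of that group take part in no bond change. C4 bears two hydrogens and holds Si3. Si3 bears three hydrogens and has C4 as its one carbon neighbour.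

Si3-C6 forms, and Si3-C4 breaks. C4-C1 rises to a double bond, and C1-C6 drops to a single bond. One bond forms, one breaks and two change their order, all among the four atoms Si3, C4, C1 and C6. No bond to hydrogen is among them, and the three hydrogens on Si3 stay where they are.

The product is `CC(C)[C@H:6]([CH:1]=[CH2:4])[SiH3:3]`. Its new double bond makes C1 and C4 a vinyl group, with C4 as a methylene end that bears no silicon. C6 now bears four different groups, namely a hydrogen, the isopropyl group, the silyl group and the vinyl group, and it is drawn as a stereocentre of one configuration.

B3LYP-D3(BJ)/def2-SVP, gas phase, for energies, geometries and harmonic frequencies alike; in this class one molecule passes through the saddle point, and both barriers count from the reactant at its lowest located minimum.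

Added here is the change in zero-point energy, the energy that a molecule's vibrations keep even at absolute zero.

In electronic energy 51.0 kcal/mol, with zero-point energy 50.0 kcal/mol: this reaction's correction comes to -1.0 kcal/mol.

Four in five of 145 counted reactions of the class show a correction from -1.3 kcal/mol to -0.9 kcal/mol, median -1.1 kcal/mol.

A margin of 0.2 kcal/mol around the electronic barrier less 1.1 kcal/mol took in at least four in five of these reactions: keep it for a further reaction.

Here: 51.0 kcal/mol less 1.1 kcal/mol leaves 49.9 kcal/mol, against 50.0 kcal/mol computed: 0.1 kcal/mol apart, inside the margin.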